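Question: for the step `CC(=O)[CH:4]=[N+:8]=[N-:5].CC[C:1]#[C:9]C>>CC[C:1]1=[C:9](C)[N:5]=[N:8][C@H:4]1C(C)=O`, which bonds change, what does the transition state look like and how high is the barrier?

The forecaster could see the structures, the bonds that change, the level and the medium; it could see no number of the calculation. It could see no length, no energy and no bond order, so every item of its forecast had to come from the drawing alone.

The step drawn here, read from left to right, is a 1,3-dipolar cycloaddition of a diazo compound to an alkyne.

Partner A is `CC(=O)[CH:4]=[N+:8]=[N-:5]`, which bears C4, N5 and N8, and partner B is `C[C:9]#[C:1]CC`, which bears C1 and C9.

Partner A gives three atoms to the new ring and partner B gives two. In the drawing, C4 carries one hydrogen and the acetyl group. The diazo unit runs over C4, N8 and N5, with a formal positive charge on N8 and a formal negative charge on N5. C1 bears the ethyl group, C9 bears the methyl group, and these two carbons are joined by a triple bond. The bond C4-C1 forms and the bond N5-C9 forms, so a ring of five atoms closes, running C1, C9, N5, N8, C4. C4-N8 drops to a single bond. In the product, C1 and C9 are joined by a double bond, as are N5 and N8, and C4 is a stereogenic carbon that keeps its hydrogen and its acetyl group.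

The forecaster reasoned that the acetyl group pulled electron density out of the dipole and lowered its nucleophilicity. The forecaster judged that the alkyne had no activating group. Both features would make this a demanding step. For the lengths, the forecaster reasoned that C4 was the nucleophilic end of the dipole and that N5 was its electrophilic end. It argued that the ethyl and methyl groups polarized the alkyne only weakly. C4-C1 should therefore be the shorter of the two forming bonds at the transition state. Both forming bonds should still be long at that point, and the transition state would then lie early on the path.

Now the calculation. At the saddle point the carbonyl group on C4 is s-trans, with its oxygen on the side of its bond to C4 away from the double bond C4-N8. This structure has a single imaginary frequency of 451i cm-1. The path has a single stage. C4-C1 makes up 55% of the stretching of the two forming bonds in the imaginary mode, and N5-C9 makes up 45% of the stretching of the two forming bonds in the imaginary mode.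

Take the new carbon-carbon contact. The optimised structure has C4-C1 measuring 2.27 Å at the transition state, and the forecast of 2.20 Å for C4-C1 turned out 0.07 Å too short, which counts as a hit.

On the nitrogen side the geometry gives N5-C9 measuring 2.22 Å. The forecast of 2.45 Å for N5-C9 turned out 0.23 Å too long.

The product end supplies the yardstick, with C4-C1 measuring 1.51 Å at the product end of the path and N5-C9 measuring 1.43 Å.

Next, by bond order is meant the Wiberg bond order in the IAO basis, by charge the IAO charge, at B3LYP-D3(BJ)/def2-SVP. With that measure, the bond order of C4-C1 at the transition state, 0.29, and that of N5-C9, 0.30, are about the same. Within the partners the structure shows a bond order of 1.25 for C4-N8 at the transition state, a bond order of 2.45 for C1-C9 and a bond order of 2.27 for N8-N5. Charge offers a further measure, with a net charge of 0.01 e on partner A at the transition state and a net charge of -0.01 e on partner B at the transition state. Measured against the product, C4-C1 has covered 29% of the way to its product bond order at the transition state, and N5-C9 has covered 27% of the way to its product bond order. The two forming bonds have made 28% of their change in bond order on average. Comparing the two, at the transition state, C4-C1 and N5-C9 are about equally far along.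

Now the position on the path. The blind forecast that the transition state would be early holds: the saddle point is early.

The energy of the step remains. Here the level is ωB97M-V/def2-TZVP//B3LYP-D3(BJ)/def2-SVP in the gas phase, energies are told in electronic energy and a barrier is measured from the separated molecules, save where something else is named. On the cost of reaching that shape, the electronic distortion energy of partner A at B3LYP-D3(BJ)/def2-SVP in the gas phase, 22.1 kcal/mol, is larger than that of partner B, 12.2 kcal/mol. The 22.1 kcal/mol of electronic energy to distort partner A, the 12.2 kcal/mol of electronic energy to distort partner B and the electronic interaction energy of -18.3 kcal/mol between them add up to the barrier of 16.0 kcal/mol in electronic energy above the separated molecules at B3LYP-D3(BJ)/def2-SVP in the gas phase. Over the whole step the calculation gives a -49.5 kcal/mol reaction energy at ωB97M-V/def2-TZVP//B3LYP-D3(BJ)/def2-SVP in the gas phase, in electronic energy, between the separate, relaxed molecules of the two sides. The climb to the saddle point comes out as a barrier of 20.2 kcal/mol at ωB97M-V/def2-TZVP//B3LYP-D3(BJ)/def2-SVP in the gas phase, in electronic energy, above the separated molecules. The blind forecast of 22.5 kcal/mol for the barrier in electronic energy above the separated molecules at ωB97M-V/def2-TZVP//B3LYP-D3(BJ)/def2-SVP in the gas phase turned out 2.3 kcal/mol too high.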